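Which groups sit on or next to the reacting atoms of `C[C:5]1=[C:2](C=O)[CH2:8][S:6](=O)(=O)[CH2:4]1>>C[C:5]([C:2](C=O)=[CH2:8])=[CH2:4].O=[S:6]=O`? S6 carries two oxygens, each by a double bond, and its two carbon neighbours, C8 and C4, are methylene groups. C2 carries a formyl group and C5 a methyl group, and these two carbons share the double bond of the ring.

As drawn, from left to right, this step is a cheletropic loss of sulfur dioxide from a 3-sulfolene to a diene.

What stands on each side? The left side is one molecule, `CC1=C(C=O)CS(=O)(=O)C1`, a five-membered ring of four carbons and one sulfur. The right side is two molecules: the open-chain diene `C=C(C)C(=C)C=O` and sulfur dioxide, `O=S=O`.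

Which bonds are gone? C8-S6 and C4-S6 break, and S6 ends up bonded to its two oxygens alone.

Which bonds are new on the product side? C8-C2 rises to a double bond and C5-C4 rises to a double bond, while C2-C5 drops to a single bond.

Where do the reacting carbons stand in the product? C8 and C4 are the two terminal carbons of the diene, and C2 and C5 are its inner carbons. The formyl carbon is bonded directly to C2, so its carbon-oxygen double bond stands next to the C8-C2 double bond.

Electronic energies in the gas phase are used throughout; reaction energies are differences between the separate, relaxed molecules of the two sides; one set of geometries, optimised at B3LYP-D3(BJ)/def2-SVP, serves both levels.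

This step's reaction energy reads 9.9 kcal/mol at B3LYP-D3(BJ)/def2-SVP and 19.7 kcal/mol at ωB97M-V/def2-TZVP, a shift of +9.8 kcal/mol.

Among the 493 steps counted for this class, shifts run from +7.6 kcal/mol to +10.1 kcal/mol in eight cases of ten, with a median of +8.8 kcal/mol; this step is among those counted and lies inside that span.

For a further step in this class, the class's rule gives its reaction energy at ωB97M-V/def2-TZVP as the one at B3LYP-D3(BJ)/def2-SVP plus 8.8 kcal/mol, allowing 1.3 kcal/mol (how far the span above reaches from its median); such a margin covers the move from one level to the other and says nothing of the error left at the second.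

For this step the rule yields 9.9 kcal/mol plus 8.8 kcal/mol, that is 18.7 kcal/mol, where ωB97M-V/def2-TZVP gives 19.7 kcal/mol; the difference, 1.0 kcal/mol, is inside the margin.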